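The methyl member: `C/[CH:4]=[CH:6]/[CH2:9][Si:2](F)(F)F>>C[C@H:4]([CH:6]=[CH2:9])[Si:2](F)(F)F`. The trimethylsilyl member: `C[Si](C)(C)/[CH:4]=[CH:6]/[CH2:9][Si:2](F)(F)F>>C[Si](C)(C)[C@H:4]([CH:6]=[CH2:9])[Si:2](F)(F)F`. Each of the two reactions drawn here, read from left to right, is a 1,3-silyl shift of an allylsilane.

Both reactions share one reacting framework: a three-carbon allyl unit, C4, C6 and C9, and a trifluorosilyl group whose silicon, Si2, keeps its three fluorine atoms throughout. In each reactant Si2 stands on the methylene carbon C9, and C4 and C6 are joined by the double bond. The drawn change is common to both: Si2-C4 forms and Si2-C9 breaks, while C6-C4 drops to a single bond and C9-C6 rises to a double bond. The two cases part at one position only, the group on C4. The methyl member carries a methyl group there; the trimethylsilyl member carries a trimethylsilyl group, whose silicon is a second silicon atom in the molecule and takes no part in the bonds that change. This group sits directly on a reacting atom, the carbon that receives Si2, and it stays on that carbon. Each product is a terminal alkene with C6 and C9 as its vinyl unit, and its C4 is a stereocentre bearing hydrogen, Si2, C6 and the group of its member. In the product of the trimethylsilyl member, C4 bears two silicon atoms.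

A barrier means, for both members, the height above the reactant at its lowest located minimum; two barriers that lie 1.0 kcal/mol or less apart count as too close to call; electronic energy and the level B3LYP-D3(BJ)/def2-SVP hold for every barrier here; one set of geometries, from the gas phase, serves both media. The methyl member's barrier stands at 47.1 kcal/mol and the trimethylsilyl member's at 42.2 kcal/mol in the gas phase; the trimethylsilyl member's is the lower by 4.9 kcal/mol. The barriers in a conductor-like polarizable continuum model of toluene are 46.0 kcal/mol for the methyl member and 41.4 kcal/mol for the trimethylsilyl member: the trimethylsilyl member has the lower one, by 4.6 kcal/mol. Between the gas phase and the conductor-like model of toluene the two barriers move by -1.1 kcal/mol (the methyl member) and -0.8 kcal/mol (the trimethylsilyl member); the trimethylsilyl member's barrier less the methyl member's makes a gap of -4.9 kcal/mol before the change and of -4.6 kcal/mol after, a move of 0.3 kcal/mol. Across 245 counted pairs of 186 reactions in this class, barriers move by 0.6 kcal/mol in the median, gaps by 0.2 kcal/mol, each taken without its sign; in eight of ten pairs the gap moves by 0.5 kcal/mol at most; where the gap is called in the gas phase, in 158 pairs, the order holds in the conductor-like model of toluene in 154, turns in none and is too close to call in 4; this pair is among those counted. Turning to a further pair of the class, carry the gap over from the gas phase to the conductor-like model of toluene unchanged and allow 0.5 kcal/mol, which covers eight cases of ten; a single barrier is another matter: its median move, 0.6 kcal/mol, is at least twice the gap's, 0.2 kcal/mol; these numbers leave aside how near the continuum model comes to the truth. With 0.3 kcal/mol, the move of this pair's gap lies within the 0.5 kcal/mol that eight of ten keep; the pair's order holds: the trimethylsilyl member has the lower barrier in the gas phase and in the conductor-like model of toluene.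

How often such an estimate holds was counted on some computed cases of the class; for further cases it may hold less often.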